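B: Across `CC[C:1](=[O:3])[C@@:6]([O-:2])([CH2:9]c1ccccc1)[O:4]C>>CC[C@@:1]([O-:3])([C:6](=[O:2])[O:4]C)[CH2:9]c1ccccc1`, which bond is ahead at the saddle point, the one being made or the one being lost?

A: As drawn, from left to right, this step is a 1,2-shift of a carbon group in the alkoxide adduct of an aliphatic 1,2-diketone, the migration step of the benzilic ester rearrangement.

B: Walk me through the drawing. What sits on the reacting atoms?

A: C6 carries the charged oxygen O2, the methoxy oxygen O4 and the benzyl carbon C9. Its neighbour C1 is a ketone carbon, with O3 as the carbonyl oxygen and an ethyl group as its other substituent.

B: And what has to change?

A: C9-C1 forms and C6-C9 breaks, so the benzyl group passes from C6 to C1. C1-O3 drops to a single bond and O2-C6 rises to a double bond, and the formal negative charge moves from O2 to O3. The methoxy group stays on C6, which ends as an ester carbon.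

B: Give me the two key distances at the ends of the path.

A: The breaking bond starts from a C6-C9 distance of 1.57 Å at the reactant end of the path, and the new bond arrives at a C9-C1 distance of 1.59 Å at the product end of the path.

B: Now the saddle point. How far apart are the atoms there?

A: C9-C1 at the transition state, 2.44 Å, is longer than C6-C9, 2.12 Å.

B: Do those distances settle my opening question?

A: For that we need bond orders. The charges are IAO charges and the bond orders are of Wiberg's kind, in the IAO basis. The optimised structure has C9-C1 with a bond order of 0.13 at the transition state and C6-C9 with a bond order of 0.40. C9-C1 has covered 14% of the way to its product bond order, and C6-C9 has covered 57% of the way to its product bond order. Along the path C9-C1 lags behind C6-C9.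

B: And the two carbon-oxygen bonds at that point?

A: The same structure has O2-C6 with a bond order of 1.43 at the transition state and C1-O3 with a bond order of 1.66.

B: What charge does the migrating carbon carry on its way across?

A: The calculation places C9 with a charge of -0.29 e at the reactant end of the path and C9 with a charge of -0.39 e at the transition state.

B: Where does the saddle point lie along the path, and does anything interrupt the bond changes?

A: The saddle point is early, and along the path the bonds change in one stage.

B: How high is it, then, and where does the step end?

A: Unless something else is named, an energy here is a free energy (low modes after Grimme, 1 atm) at B3LYP-D3(BJ)/ma-def2-SVP (with p functions on hydrogen) in a conductor-like polarizable continuum model of water and a barrier is counted from the minimum at the reactant end of the path; the geometries were optimised in that medium too. The climb comes to a barrier of 11.0 kcal/mol in free energy (low modes after Grimme, 1 atm) above the minimum at the reactant end of the path at B3LYP-D3(BJ)/ma-def2-SVP (with p functions on hydrogen) in a conductor-like polarizable continuum model of water. The step closes with a -7.4 kcal/mol reaction energy in free energy (low modes after Grimme, 1 atm) between the minima at the two ends of the path at B3LYP-D3(BJ)/ma-def2-SVP (with p functions on hydrogen) in a conductor-like polarizable continuum model of water.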